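`O(c1c(c[cH:1][c:6]([N:2]([C:3](=[O:7])[c:5]2nc(Cl)c(Cl)c(c2Cl)Cl)[CH3:4])c1)OC)C`

The part that moves is the bond C3-N2, between the carbonyl carbon C3 and the nitrogen N2. Here is the molecule: `O(c1c(c[cH:1][c:6]([N:2]([C:3](=[O:7])[c:5]2nc(Cl)c(Cl)c(c2Cl)Cl)[CH3:4])c1)OC)C`. The motion is a rotation about the bond from carbon to nitrogen in an N-aryl amide. You can read the rest off the drawing: N2 carries the methyl group C4 and the dimethoxyphenyl ring through C6, while C3 carries O7 and the tetrachloropyridyl ring through C5. A neural network potential named OrbMol v2 supplied the energies and coordinates.

The forecaster saw the kind of step, the drawing and a short note on the start, and no number. The forecaster took C3-N2 as a partial double bond whose turn had to break the overlap between the nitrogen lone pair and the carbonyl, and reasoned that the aryl ring on N2 already weakened that overlap. The electron-poor pyridine ring on C3 pulled the other way, yet it was judged to sit turned out of the amide plane by its ortho chlorine, acting mainly through induction and bulk. The forecaster placed C4 beside O7 in the favoured form, with the electron-rich aryl ring away from the oxygen and facing the electron-poor ring. The start, with C6 beside O7, was therefore taken as the higher minimum, and that gap was subtracted from its barrier. Gas-phase conditions and crowding also argued for a moderate value. At the transition state, nitrogen was pictured going pyramidal and losing its link with the carbonyl, which stretched C3-N2.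

How high is the pass? The measure is gas-phase electronic energy, from the first minimum, except where stated. The turn crosses a saddle point 15.8 kcal/mol above the start in electronic energy and carries a barrier of 16.4 kcal/mol in free energy (298 K, one atmosphere, low modes treated after Grimme). The path was followed from one initial conformer. For the barrier in electronic energy the forecast stood at 12.0 kcal/mol, 3.8 kcal/mol too low.

Where does the step end? The step ends 5.5 kcal/mol below its start in electronic energy. For the end minus the start in electronic energy the forecast was -2.8 kcal/mol, 2.7 kcal/mol too high. In free energy at 298 K, end minus start is -4.8 kcal/mol. That leaves 21.3 kcal/mol in electronic energy for the reverse step.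

Which atoms trade places beside the oxygen? The side of O7 is held by C6 in the form it leaves and by C4 in the form it reaches. At the saddle point the dihedral angle O7-C3-N2-C4 comes to 71°; it is about 180° in the form it leaves and about 0° in the form it reaches. At the saddle point C6 and C4 straddle the carbonyl plane and lean toward O7.

What happens along the axis? C3-N2 reads 1.43 Å in the transition state, against 1.36 Å in the form it leaves and 1.36 Å in the form it reaches. The forecast of 1.44 Å for the axis at the transition state ended up 0.01 Å too long. C3-O7 is 1.20 Å at the transition state, against 1.21 Å in the form it leaves and 1.21 Å in the form it reaches. In the form it leaves the sum of the three bond angles at N2 is 360°, at the saddle point about 345°, in the form it reaches 360°. Only one of the two ways over the top was followed.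

What do the rings do meanwhile? The group joined through C6-N2 turns as well, and the group joined through C3-C5 turns as well. At the saddle point the twist about C6-N2 (zero when flat) comes to about 5°; it is about 60° in the form it leaves and about 75° in the form it reaches. OrbMol v2 imitates ωB97M-V with def2-TZVPD.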